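In `CC(=O)N(C)[C:6](=[CH2:8])[N-:4][N+:5]#[C:2]c1ccccc1>>CC(=O)N(C)[C:6]1=[N:4][N:5]=[C:2](c2ccccc2)[CH2:8]1` one bond has to be made, C2-C8, and no pair of bonded atoms comes apart: the multiple bonds C2-N5 and C6-C8 each have to give up one bond, and N4-C6 has to take one on.

The step drawn here, read from left to right, is a 1,5-electrocyclisation of an N-vinyl nitrile imine.

What is the reactant, atom by atom? It is an open chain that runs C8, C6, N4, N5, C2. C8 is a methylene end, doubly bonded to C6. C6 is singly bonded to N4. N4 carries the formal negative charge and N5 the formal positive charge. N5 is triply bonded to C2, and C2 closes off the chain.

Which groups sit on the reacting atoms? C2 bears a phenyl group, its one substituent. C8 bears two hydrogens and nothing else. C6 bears, besides C8 and N4, an amide nitrogen, and that nitrogen carries a methyl group and an acetyl group. N4 and N5 bear no substituent at all.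

What is the product? It is a five-membered ring with its two nitrogens side by side and with no formal charge anywhere. The phenyl group and the amide nitrogen both stay on the ring as substituents, and the methylene group is now a ring member.

What does each reacting atom have in the product? C2 is bonded to C8, has a double bond to N5 and keeps its phenyl group. C8 has single bonds to C2 and to C6 and keeps its two hydrogens. C6 has a double bond to N4, a single bond to C8 and keeps the amide nitrogen. N4 and N5 are both neutral, and the link between them is a single bond on both sides of the arrow.

Which changes does that make, bond by bond? C2-C8 is the new bond, and it closes the ring. C6-C8 drops to a single bond. N4-C6 rises to a double bond. C2-N5 goes from a triple to a double bond.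

Counted from the minimum at the reactant end of the path, the energies are electronic, at B3LYP-D3(BJ)/def2-SVP in the gas phase; how far a bond has come is measured by the share made of its change in Wiberg bond order from end to end of the path. This step's barrier is 14.0 kcal/mol and its reaction energy -42.2 kcal/mol. At the saddle point C2-C8 measures 2.46 Å (bond order 0.29). The 104 steps of its class, computed alike, have a median of 26% for how far the forming bond has come at the saddle point, and eight of ten lie between 25% and 28%; here it is 24%: this step lies at the lower edge of that span, within a point of its end. Cut in two at their median reaction energy, -39.9 kcal/mol, these steps stand so: the more downhill half has its saddle points at a median of 26%, the other half at 27%: within a point of each other: in this class the two halves do not part; this step is of the more downhill half. Over 154 classes computed alike the classes' saddle points lie at a median of 26% in the most downhill third of the classes, by their median reaction energies (-108.0 kcal/mol to -35.0 kcal/mol), of 39% in the middle third and of 51% in the third at the uphill end (-10.0 kcal/mol to +38.3 kcal/mol); this step's class, at -39.9 kcal/mol, stands in the first third; for related steps textbooks know this direction, the more downhill the earlier the saddle point, as the Hammond postulate. Eight of ten or more of the steps of this step's class keep within 2 points of its median; allow for as much on a next step of the class. This step's reaction energy is better taken from ωB97M-V/def2-TZVP, which on the same geometries gives -51.5 kcal/mol. At ωB97M-V/def2-TZVP the median reaction energy for this step's class would be about -51 kcal/mol in place of -39.9 kcal/mol.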